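`C[C:2]1([OH:8])CO[CH2:6]1`

A methyl group and a hydroxyl group sit on the same ring carbon, C2, in the reactant of `C[C:2]1([OH:8])CO[CH2:6]1>>C[C:2](CO[CH3:6])=[O:8]`. A class means here the same pattern of bonds that form, break or change their order, between the same elements; its members are steps of two public data sets, computed anew. The reactant is an oxetane, a saturated four-membered ring of three carbons and one oxygen, and it carries no formal charge. C2 carries four groups: the methyl group, the hydroxyl group with its oxygen O8 and its hydrogen H8, and the two ring methylene groups. C2 has no bond to the ring oxygen; each of the two methylene groups joins it to that oxygen. One of these methylene carbons is C6, which bears two hydrogens and is bonded to C2 and to the ring oxygen. O8 and C6 are thus both neighbours of C2, and H8 passes between two atoms that share that neighbour. The O8-H8 bond breaks and the C6-H8 bond forms. The C2-C6 bond breaks in the same step, and the four-membered ring opens. The C2-O8 bond rises to a double bond. At the saddle point the reacting atoms C2, O8, H8 and C6 form a ring of four atoms. The methyl group on C2, the other methylene group and the bonds of the ring oxygen to its two carbons stay as drawn. The product is methoxyacetone, an isomer of the reactant: an open chain with a ketone carbonyl at C2 and a new methyl group, C6 with the former H8, on the ether oxygen. Barriers from the minimum at the reactant end of the path, in electronic energy, in the gas phase, on geometries optimised at B3LYP-D3(BJ)/def2-SVP. This step's barrier reads 76.7 kcal/mol at B3LYP/def2-SVP and 76.6 kcal/mol at B3LYP-D3(BJ)/def2-SVP, a move by -0.1 kcal/mol. That move has a median of 0.0 kcal/mol in its class (194 steps computed alike) and runs from -0.4 kcal/mol to +0.4 kcal/mol in eight of ten: this step lies inside that span. Between B3LYP/def2-SVP and B3LYP-D3(BJ)/def2-SVP the class's median move is small, 0.0 kcal/mol: on a next step of this class computed alike it is the allowance that counts: 0.4 kcal/mol around the barrier at B3LYP/def2-SVP with the median added, as in eight of ten or more of these steps. For this step too the sum came within the allowance: 76.7 kcal/mol, 0.1 kcal/mol from its barrier at B3LYP-D3(BJ)/def2-SVP; with nothing added the two barriers lie 0.1 kcal/mol apart; this step is one of the 194 steps counted.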